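The tert-butyl member: `CC(C)(C)[C:6]1=[CH:8][CH2:3][CH2:2]1>>CC(C)(C)[C:6]([CH:8]=[CH2:3])=[CH2:2]`. The trifluoromethyl member: `FC(F)(F)[C:6]1=[CH:8][CH2:3][CH2:2]1>>FC(F)(F)[C:6]([CH:8]=[CH2:3])=[CH2:2]`.

One class holds both reactions shown: taken from left to right as drawn, either one is an electrocyclic ring opening of a cyclobutene.

Both reactions involve the same four carbons, C6, C8, C3 and C2, and the same bonds change in each. On the left-hand side, the tert-butyl member and the trifluoromethyl member each have a four-membered carbon ring with one double bond in it. On the right-hand side, each is an open-chain diene with no ring left. C3-C2 breaks. C8-C6 drops to a single bond. C3-C8 rises to a double bond. C6-C2 rises to a double bond. The one group I swap between the two members is the one on C6: tert-butyl in the tert-butyl member, trifluoromethyl in the trifluoromethyl member. On both sides of each reaction, that group sits directly on C6, an atom whose bonds change, and C6 is next to C2, one end of the broken bond.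

At neither level is a structure relaxed again: reactants and products stand as optimised at B3LYP-D3(BJ)/def2-SVP; only the level changes; the reaction energies stay electronic and in the gas phase; a difference of 1.0 kcal/mol or less is too close to call; above that, the lower reaction energy is the more negative or less positive one; for both members the reaction energy is taken between the reactant and the product, each at its lowest located minimum, right-hand side less left-hand side.

The tert-butyl member's reaction energy at B3LYP-D3(BJ)/def2-SVP amounts to -4.6 kcal/mol, the trifluoromethyl member's to -9.3 kcal/mol: the trifluoromethyl member is lower in reaction energy by 4.7 kcal/mol.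

The tert-butyl member has a reaction energy of -7.3 kcal/mol at B3LYP-D3(BJ)/def2-TZVP, the trifluoromethyl member one of -11.1 kcal/mol: a difference of 3.8 kcal/mol, and the trifluoromethyl member lies lower.

The difference, the trifluoromethyl member's reaction energy less the tert-butyl member's, is itself a reaction energy: that of a formal exchange, the trifluoromethyl member's reaction run forwards and the tert-butyl member's run backwards.

As the level changes, the tert-butyl member's reaction energy shifts by -2.7 kcal/mol, the trifluoromethyl member's by -1.8 kcal/mol; the difference between the two changes by 0.9 kcal/mol, from -4.7 kcal/mol to -3.8 kcal/mol.

In this class, where 177 pairs of 120 reactions are counted, a reaction energy shifts by 2.6 kcal/mol in the median, a difference by 0.4 kcal/mol (sizes only); eight in ten differences change by 0.8 kcal/mol at most; 114 pairs can be ranked at B3LYP-D3(BJ)/def2-SVP, and at B3LYP-D3(BJ)/def2-TZVP the ranking is unchanged in 105, reversed in none and lost, as too close, in 9; this pair is part of that count.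

If the pair is a new one of this class, the difference at B3LYP-D3(BJ)/def2-SVP serves as the estimate at B3LYP-D3(BJ)/def2-TZVP, to within 0.8 kcal/mol eight times out of ten; of the 114 ranked pairs the ranking survives in 105; one reaction energy alone shifts by 2.6 kcal/mol in the median, at least double the 0.4 kcal/mol of a difference; whether either level is right in itself, these counts do not say.

Carried over unchanged, this pair's difference would be off by 0.9 kcal/mol, outside the 0.8 kcal/mol allowed; the ranking is the same both times: the trifluoromethyl member lies lower at B3LYP-D3(BJ)/def2-SVP and at B3LYP-D3(BJ)/def2-TZVP.

How often such an estimate holds was counted on some computed cases of the class; for further cases it may hold less often.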